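Which bond gives way when this four-membered ring with its cyano group opens, and how high is the climb?

Let us take it slowly and begin with the drawing: `N#C[C@H:1]1[C:4](=O)[CH:8]=[C:9]1C(F)F>>N#C/[CH:1]=[C:9](/C(F)F)[CH:8]=[C:4]=O`. Read the groups off it. C1 carries the cyano group and one hydrogen, and it is bonded to C4 and to C9. C4 is the carbonyl carbon, so it carries the oxygen. C8 holds one hydrogen and sits between C4 and C9. C9 carries the difluoromethyl group and is double-bonded to C8. The ring, then, has four atoms. C1 and C4 are the two atoms that part, so the cyano group sits directly on one end of the breaking bond and the oxygen directly on the other. The difluoromethyl group sits one atom away, on the neighbour of C1.

Now compare the two sides of the arrow. C4-C1 breaks. C9-C1 rises to a double bond, C8-C9 drops to a single bond, and C4-C8 rises to a double bond. Both sides hold the same atoms, and the right-hand side is an open chain with the cyano group at one end and the oxygen at the other. Keep that list of four bonds beside you, for the path is about them.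

As drawn, from left to right, this step is an electrocyclic ring opening of a cyclobutenone to a vinylketene.

Here is what a forecaster expected from the structures alone. The forecaster reasoned that a ring of this kind would open only reluctantly. The forecaster thought the cyano group on C1 could ease the climb if it rotated inward. The forecaster assumed that the difluoromethyl group on C9 would have little effect on the barrier. It then guessed a figure for that barrier. The forecaster pictured the transition state midway along the path, with C4-C1 stretched and the ends only partly rotated. The whole change should run as a single smooth stage, with no hidden intermediate along the way.

Now let us walk along the path. Two conventions come first. The level is B3LYP-D3(BJ)/def2-SVP in the gas phase and the energies are given in electronic energy, unless something else is named; a barrier is counted from the minimum at the reactant end of the path. Bond orders are Wiberg bond orders in the IAO basis.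

The bond to watch is C4-C1, the one that breaks. Take a point on the climb and ask how long that bond is and what bond order it keeps. 23% into the stretch of the path in which the bonds change, the electronic energy at B3LYP-D3(BJ)/def2-SVP in the gas phase stands at 13.3 kcal/mol above the minimum at the reactant end of the path; C4-C1 is 1.85 Å long (bond order 0.68).

Where does the change in C4-C1 reach its middle? C4-C1 reaches half of its change at 49% of the stretch of the path in which the bonds change. And where does the transition state lie? The transition state comes at 56% of that stretch. On its placing along the path, the blind forecast that the transition state would be central holds: judged by how far the bond changes have come, the transition state is central.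

Next comes the height of that saddle point. The climb to it comes out as a barrier of 21.2 kcal/mol in electronic energy above the minimum at the reactant end of the path at B3LYP-D3(BJ)/def2-SVP in the gas phase. Beside it stands a barrier of 24.5 kcal/mol in electronic energy above the minimum at the reactant end of the path at ωB97M-V/def2-TZVP//B3LYP-D3(BJ)/def2-SVP in the gas phase. The blind forecast of 28.0 kcal/mol for the barrier in electronic energy above the minimum at the reactant end of the path at B3LYP-D3(BJ)/def2-SVP in the gas phase came out 6.8 kcal/mol too high.

What is the shape of the whole path? The blind forecast that the path would run in one stage holds: the path runs in one stage.

Go past the transition state and look at C4-C1 once more. 96% into the stretch of the path in which the bonds change, the electronic energy at B3LYP-D3(BJ)/def2-SVP in the gas phase stands at 10.6 kcal/mol above the minimum at the reactant end of the path; C4-C1 is 2.52 Å long (bond order 0.11). The point at 96% of that stretch is not the path's end: its energy stands 23.0 kcal/mol above the minimum at the product end of the path. The step has a reaction energy in electronic energy between the minima at the two ends of the path at B3LYP-D3(BJ)/def2-SVP in the gas phase that comes to -12.4 kcal/mol.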